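Let us begin with what the forecaster could see: the structures, the bonds that change, the level and the medium. It could see no number of the calculation, whether a length, an energy or a bond order. We write the step on the board: `C[B:1](C)[C@@H:4]1[CH:8]=[CH:3][C:2](c2cc(F)cc(F)c2)=[CH:9]1>>C[B:1](C)[C@H:8]1[CH:4]=[CH:9][C:2](c2cc(F)cc(F)c2)=[CH:3]1`

As drawn, from left to right, this step is a [1,5]-sigmatropic shift of a boryl group around a cyclopentadiene ring. The two sides of this step are mirror images of one molecule, which a drawing without stereo marks does not show: the step is degenerate.

Now we read the drawing. The ring has five carbons. On the left the dimethylboryl group stands on C4, the one ring carbon with no double bond, and C4 is joined to C8 and C9. The double bonds of the ring are C8-C3 and C2-C9, and the difluorophenyl group stands on C2. On the right the boryl group stands on C8, and the aryl group is still on C2. So B1-C8 forms and B1-C4 breaks. Around the ring, C4-C9 rises to a double bond and C8-C3 drops to a single bond. In the same step, C3-C2 rises to a double bond and C2-C9 drops to a single bond.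

What would somebody make of this from the drawing alone? The forecaster reasoned that the empty orbital on boron could interact with C4 and C8 at once. The forecaster pictured a bridged transition state with both boron-carbon bonds partly made. It argued that the empty orbital and the diene pi system should stabilise this bridge. The forecaster judged that the aryl group would stay conjugated with the diene on both sides, so the two minima should be close in energy. The transition state should then be central. Both boron-carbon bonds should be stretched beyond a normal single bond between these elements. B1-C4 was expected to be very slightly shorter than B1-C8. From all this the forecaster guessed one figure for the barrier.

We turn to the calculation and start at the saddle point itself, which has a single imaginary frequency of 291i cm-1. Then we ask how that motion is shared between the two boron-carbon bonds. Of the stretching of the two forming and breaking bonds in the imaginary mode, B1-C8 makes up 51%, and of the stretching of the two forming and breaking bonds in the imaginary mode, B1-C4 makes up 49%.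

Now we take the breaking bond alone. The path opens with B1-C4 at 1.62 Å at the reactant end of the path, and the saddle point has B1-C4 at 1.80 Å at the transition state. The forecast of 1.88 Å for B1-C4 was 0.08 Å too long, which counts as a hit.

Now the forming bond, read from the other end of the path. The path closes with B1-C8 at 1.62 Å at the product end of the path, and the optimised saddle structure has B1-C8 at 1.80 Å at the transition state. The forecast of 1.92 Å for B1-C8 was 0.12 Å too long, which counts as a hit. Side by side, B1-C8 at the transition state, 1.80 Å, and B1-C4, 1.80 Å, are about the same.

The electrons still need a look, in the bonds and on the atoms. By bond order is meant the Wiberg bond order in the IAO basis, by charge the IAO charge, at B3LYP-D3(BJ)/def2-SVP. The saddle point has a bond order of 0.51 for B1-C8 at the transition state and a bond order of 0.52 for B1-C4. The two ring bonds that touch the reacting carbons show a bond order of 1.30 for C4-C9 and a bond order of 1.31 for C8-C3. The two ring bonds that meet at C2 show a bond order of 1.39 for C3-C2 and a bond order of 1.39 for C2-C9.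

For the charges we keep each atom beside its own starting value. Boron carries 0.35 e on B1 at the reactant end of the path and 0.29 e on B1 at the transition state. The carbon that loses boron has -0.23 e on C4 at the reactant end of the path and -0.19 e on C4 at the transition state. The carbon that receives boron has -0.14 e on C8 at the reactant end of the path and -0.19 e on C8 at the transition state.

How far has each boron-carbon bond come at the saddle point? B1-C8 has made 53% of its change in bond order, and B1-C4 has made 46% of its change in bond order. On average the two forming and breaking bonds stand at 50% of their change in bond order. The two bonds show a synchronicity of 0.93 at the transition state. The blind forecast that the transition state would be central holds: the transition state is central.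

One question is left on our board, the height of the climb. Energies are given in free energy (low modes after Grimme, 1 atm) at ωB97M-V/def2-TZVP//B3LYP-D3(BJ)/def2-SVP in the gas phase, unless something else is named, and a barrier is counted from the reactant at its lowest located minimum. The calculation gives a barrier of 4.5 kcal/mol in free energy (low modes after Grimme, 1 atm) above the reactant at its lowest located minimum at ωB97M-V/def2-TZVP//B3LYP-D3(BJ)/def2-SVP in the gas phase. The blind forecast of 17.0 kcal/mol for the barrier in free energy (low modes after Grimme, 1 atm) above the reactant at its lowest located minimum at ωB97M-V/def2-TZVP//B3LYP-D3(BJ)/def2-SVP in the gas phase was 12.5 kcal/mol too high.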